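In `CCO[C:4]1=[CH:6][C@H:7](OC)[C:9]1=O>>CCO[C:4](/[CH:6]=[CH:7]/OC)=[C:9]=O`, an ethoxy group sits on C4, a methoxy group sits on C7, and the carbonyl carbon C9 lies between those two atoms in a four-membered ring. C4 carries the ring double bond to C6, and C7 is the one ring carbon that bears a hydrogen and a methoxy group at once.

The step drawn here, read from left to right, is an electrocyclic ring opening of a cyclobutenone to a vinylketene.

Reading across the arrow, C7-C9 breaks and the ring is gone. C4-C9 rises to a double bond, C6-C7 rises to a double bond, and C4-C6 drops to a single bond. The ethoxy group stays on C4, the methoxy group stays on C7, and C9 keeps its oxygen. The new alkene is drawn with C4 and the methoxy group on opposite sides.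

How high is the saddle point on the way there? How much does that figure depend on the level used? Where does the open chain stand against the ring?

The saddle point and the minima on both sides were optimised at B3LYP-D3(BJ)/def2-SVP, and each other level here is a single point on those geometries. What follows is electronic energy at B3LYP-D3(BJ)/def2-SVP in the gas phase wherever nothing else is named, with each barrier counted from the reactant at its lowest located minimum. For this ring opening, the calculation arrives at a 24.8 kcal/mol barrier in electronic energy above the reactant at its lowest located minimum at B3LYP-D3(BJ)/def2-SVP in the gas phase. The first single point gives a 24.8 kcal/mol barrier in electronic energy above the reactant at its lowest located minimum at B3LYP/def2-SVP//B3LYP-D3(BJ)/def2-SVP in the gas phase. A second one has a 28.1 kcal/mol barrier in electronic energy above the reactant at its lowest located minimum at PBE0-D3(BJ)/def2-SVP//B3LYP-D3(BJ)/def2-SVP in the gas phase. The third brings a 30.6 kcal/mol barrier in electronic energy above the reactant at its lowest located minimum at ωB97X-D/def2-SVP//B3LYP-D3(BJ)/def2-SVP in the gas phase. The fourth comes out with a 29.6 kcal/mol barrier in electronic energy above the reactant at its lowest located minimum at ωB97M-V/def2-TZVP//B3LYP-D3(BJ)/def2-SVP in the gas phase.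

Now the open chain against the ring. On the optimised structures, the calculation has a reaction energy in electronic energy between the separate, relaxed molecules of the two sides at B3LYP-D3(BJ)/def2-SVP in the gas phase that comes to 7.7 kcal/mol. The first single point gives a reaction energy in electronic energy between the separate, relaxed molecules of the two sides at B3LYP/def2-SVP//B3LYP-D3(BJ)/def2-SVP in the gas phase that comes to 6.3 kcal/mol. The second has a reaction energy in electronic energy between the separate, relaxed molecules of the two sides at PBE0-D3(BJ)/def2-SVP//B3LYP-D3(BJ)/def2-SVP in the gas phase that comes to 12.4 kcal/mol. The third brings a reaction energy in electronic energy between the separate, relaxed molecules of the two sides at ωB97X-D/def2-SVP//B3LYP-D3(BJ)/def2-SVP in the gas phase that comes to 12.7 kcal/mol. The fourth comes out with a reaction energy in electronic energy between the separate, relaxed molecules of the two sides at ωB97M-V/def2-TZVP//B3LYP-D3(BJ)/def2-SVP in the gas phase that comes to 10.8 kcal/mol.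

What separates these barriers, level by level? At B3LYP-D3(BJ)/def2-SVP, in electronic energy, the D3(BJ) dispersion term moves the barrier, counted from the reactant at its lowest located minimum, by 0.0 kcal/mol, which counts as about the same. Taking the single points in the same order, going from B3LYP-D3(BJ)/def2-SVP to PBE0-D3(BJ)/def2-SVP//B3LYP-D3(BJ)/def2-SVP, in electronic energy in the gas phase, raises the barrier, counted from the reactant at its lowest located minimum, by 3.3 kcal/mol. Next in line, going from B3LYP-D3(BJ)/def2-SVP to ωB97X-D/def2-SVP//B3LYP-D3(BJ)/def2-SVP, in electronic energy in the gas phase, raises the barrier, counted from the reactant at its lowest located minimum, by 5.8 kcal/mol. Finally, going from B3LYP-D3(BJ)/def2-SVP to ωB97M-V/def2-TZVP//B3LYP-D3(BJ)/def2-SVP, in electronic energy in the gas phase, raises the barrier, counted from the reactant at its lowest located minimum, by 4.8 kcal/mol.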